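`C[Si](C)(C)[CH:4]=[N+:8]=[N-:7].C[C:3]#[CH:5]`

I look at the groups first. A trimethylsilyl group sits on C4, the diazo carbon. A methyl group sits on C3, one end of the alkyne, and C5 carries only hydrogen. I write the step down: `C[Si](C)(C)[CH:4]=[N+:8]=[N-:7].C[C:3]#[CH:5]>>C[Si](C)(C)[C@@H:4]1[N:8]=[N:7][C:3](C)=[CH:5]1`. Two bonds must form, C4-C5 and N7-C3. C4-N8 drops to a single bond, and C3-C5 drops from a triple to a double bond. The product ring has five atoms: C4, N8, N7, C3 and C5. The step drawn here, read from left to right, is a 1,3-dipolar cycloaddition of a diazo compound to an alkyne.

How hard should this be? The forecaster reasoned that bending the linear triple bond would be costly. It thought an alkyne would be a weaker partner than an alkene for a diazo compound. It assumed the methyl group would add almost no activation. It expected the barrier to sit above that of a plain diazo compound meeting an activated alkene. And the energy of reaction? The forecaster reasoned that two pi bonds would turn into two sigma bonds. It expected an alkyne to release more energy here than an alkene. It thought the silyl group on the saturated ring carbon would give a small part of that back.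

Now I need a number, and a convention for it: unless the sentence names something else, read every energy as electronic energy at ωB97M-V/def2-TZVP on geometries from B3LYP-D3(BJ)/def2-SVP in the gas phase and every barrier as measured from the separated molecules. The saddle point stands at an 18.8 kcal/mol barrier at ωB97M-V/def2-TZVP//B3LYP-D3(BJ)/def2-SVP in the gas phase, in electronic energy, above the separated molecules. The blind forecast of 18.0 kcal/mol for the barrier in electronic energy above the separated molecules at ωB97M-V/def2-TZVP//B3LYP-D3(BJ)/def2-SVP in the gas phase lies 0.8 kcal/mol under the calculated value and counts as a hit.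

I stay on this saddle point and change the kind of energy, one move at a time. With zero-point energy I get a 19.9 kcal/mol barrier at ωB97M-V/def2-TZVP//B3LYP-D3(BJ)/def2-SVP in the gas phase, in electronic energy with zero-point energy, above the separated molecules. Enthalpy comes next, with a 19.3 kcal/mol barrier at ωB97M-V/def2-TZVP//B3LYP-D3(BJ)/def2-SVP in the gas phase, in enthalpy, above the separated molecules. The free energy of activation is the difference in free energy between the saddle point and the separated molecules, at a chosen temperature and standard state. The harmonic treatment gives a 31.4 kcal/mol barrier at ωB97M-V/def2-TZVP//B3LYP-D3(BJ)/def2-SVP in the gas phase, in free energy (harmonic, 1 atm), above the separated molecules. Now the low modes: I get a 31.7 kcal/mol barrier at ωB97M-V/def2-TZVP//B3LYP-D3(BJ)/def2-SVP in the gas phase, in free energy (low modes after Grimme, 1 atm), above the separated molecules. Then the standard state, first with the harmonic treatment: a 29.5 kcal/mol barrier at ωB97M-V/def2-TZVP//B3LYP-D3(BJ)/def2-SVP in the gas phase, in free energy (harmonic, 1 M), above the separated molecules. With both changes in place I arrive at a 29.8 kcal/mol barrier at ωB97M-V/def2-TZVP//B3LYP-D3(BJ)/def2-SVP in the gas phase, in free energy (low modes after Grimme, 1 M), above the separated molecules.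

Next I keep the structures and change the method. Level after level on the same structures (the saddle point and the minima on both sides, from B3LYP-D3(BJ)/def2-SVP), the barrier in electronic energy above the separated molecules in the gas phase reads 14.6 kcal/mol at B3LYP-D3(BJ)/def2-SVP, 20.0 kcal/mol at B3LYP/6-31G(d), 18.4 kcal/mol at M06-2X/6-311+G(d,p), 18.1 kcal/mol at ωB97X-D/def2-SVP and 18.8 kcal/mol at ωB97M-V/def2-TZVP. I take the shifts one by one. From B3LYP-D3(BJ)/def2-SVP to B3LYP/6-31G(d)//B3LYP-D3(BJ)/def2-SVP the barrier, counted from the separated molecules, rises by 5.4 kcal/mol; both barriers are in electronic energy in the gas phase. Next, from B3LYP-D3(BJ)/def2-SVP to M06-2X/6-311+G(d,p)//B3LYP-D3(BJ)/def2-SVP the barrier, counted from the separated molecules, rises by 3.8 kcal/mol; both barriers are in electronic energy in the gas phase. Then, from B3LYP-D3(BJ)/def2-SVP to ωB97X-D/def2-SVP//B3LYP-D3(BJ)/def2-SVP the barrier, counted from the separated molecules, rises by 3.5 kcal/mol; both barriers are in electronic energy in the gas phase.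

Where does the step lead? The path ends with a -53.0 kcal/mol reaction energy at ωB97M-V/def2-TZVP//B3LYP-D3(BJ)/def2-SVP in the gas phase, in electronic energy, between the minima at the two ends of the path. The geometry's own method gives a -50.2 kcal/mol reaction energy at B3LYP-D3(BJ)/def2-SVP in the gas phase, in electronic energy, between the minima at the two ends of the path. The full step comes to a -56.6 kcal/mol reaction energy at ωB97M-V/def2-TZVP//B3LYP-D3(BJ)/def2-SVP in the gas phase, in electronic energy, between the separate, relaxed molecules of the two sides. The blind forecast of -48.0 kcal/mol for the reaction energy in electronic energy between the separate, relaxed molecules of the two sides at ωB97M-V/def2-TZVP//B3LYP-D3(BJ)/def2-SVP in the gas phase lies 8.6 kcal/mol over the calculated value.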